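Which bonds have to break and which have to form in `COC[C@H:9]1[CH:5]=[CH:7][CH2:3][N:6]=[N:4]1>>COC/[CH:9]=[CH:5]\[CH:7]=[CH2:3].[N:6]#[N:4]`?

C9-N4 and C3-N6 are the two bonds that break, and no pair of atoms that stands apart in the ring ends up joined by a new bond. The step drawn here, read from left to right, is a retro-Diels-Alder loss of dinitrogen from a 3,6-dihydropyridazine to a diene. The left side is one molecule, a six-membered ring with two adjacent nitrogen atoms and one carbon-carbon double bond. Within that ring, C9 is a stereocentre carrying a hydrogen and the methoxymethyl group, and it is bonded to N4. C3 is a methylene group bonded to N6. C5 and C7 each carry one hydrogen. The right side holds two molecules. One is dinitrogen, where N6-N4 rises to a triple bond. The other is an open chain, the diene, running from the methoxymethyl group through C9, C5 and C7 to a methylene end at C3. In it C9-C5 rises to a double bond, drawn cis, C7-C3 rises to a double bond, and C5-C7 drops to a single bond.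

The geometries come from B3LYP-D3(BJ)/def2-SVP and stay the same at both levels; electronic energies in the gas phase are used throughout; reaction energies are differences between the separate, relaxed molecules of the two sides. This step's reaction energy reads -30.0 kcal/mol at B3LYP-D3(BJ)/def2-SVP and -34.9 kcal/mol at ωB97M-V/def2-TZVP: a shift of -4.9 kcal/mol. In this class, with 345 steps counted, the shift has its median at -5.0 kcal/mol; -6.5 kcal/mol to -3.4 kcal/mol holds eight of ten; this step is among those counted and lies inside that span. On a further step of the class, the class's rule gives that step's reaction energy at ωB97M-V/def2-TZVP as the one at B3LYP-D3(BJ)/def2-SVP less 5.0 kcal/mol; 1.6 kcal/mol is the margin, as far as that span reaches from the median; such a margin covers the move from one level to the other and says nothing of the error left at the second. Worked on this step, -30.0 kcal/mol less 5.0 kcal/mol makes -35.0 kcal/mol, where ωB97M-V/def2-TZVP gives -34.9 kcal/mol, a gap of 0.1 kcal/mol, inside the margin.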